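The drawing `C1CC1/[CH:4]=[CH:6]/[CH:3]=[CH2:9].COC(=O)C[CH:1]=[O:2]>>COC(=O)C[C@@H:1]1[C@@H:4](C2CC2)[CH:6]=[CH:3][CH2:9][O:2]1` shows a cyclopropyl group on C4, one end of the diene, while the other end, C9, is a bare methylene. The aldehyde carbon C1 carries a methylene that leads on to the methyl ester, and O2 is the aldehyde oxygen. C4-C1 and C9-O2 are the new bonds. C1-O2, C4-C6 and C3-C9 each drop to a single bond, and C6-C3 rises to a double bond. The product is a six-membered ring holding one oxygen.

As drawn, from left to right, this step is a hetero-Diels-Alder reaction of a diene with a heterodienophile.

From these structures the forecaster reasoned that the aldehyde would be a reluctant partner because its pi bond was strong. It reasoned that an ester one methylene away from C1 could give only slight activation. The forecaster thought the cyclopropyl group would raise the diene's reactivity a little. It expected nothing to lower the barrier strongly. For the end of the step the forecaster expected a clearly downhill reaction because two sigma bonds would replace two pi bonds. It expected less gain than with an all-carbon partner because the carbonyl pi bond was strong. It also expected the groups on neighbouring new ring carbons to trim that gain slightly.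

To put energies on this, unless the sentence names something else, read every energy as electronic energy at ωB97M-V/def2-TZVP on geometries from B3LYP-D3(BJ)/def2-SVP in the gas phase and every barrier as measured from the separated molecules. This step's numbers are for its exo transition state. The calculation gives a barrier of 25.2 kcal/mol at ωB97M-V/def2-TZVP//B3LYP-D3(BJ)/def2-SVP in the gas phase, in electronic energy, above the separated molecules. The blind forecast of 28.0 kcal/mol for the barrier in electronic energy above the separated molecules at ωB97M-V/def2-TZVP//B3LYP-D3(BJ)/def2-SVP in the gas phase came out 2.8 kcal/mol too high.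

Electronic energy is the first rung of a ladder. Next stands a barrier of 27.9 kcal/mol at ωB97M-V/def2-TZVP//B3LYP-D3(BJ)/def2-SVP in the gas phase, in electronic energy with zero-point energy, above the separated molecules. After it comes a barrier of 26.7 kcal/mol at ωB97M-V/def2-TZVP//B3LYP-D3(BJ)/def2-SVP in the gas phase, in enthalpy, above the separated molecules. The climb then reaches a barrier of 42.3 kcal/mol at ωB97M-V/def2-TZVP//B3LYP-D3(BJ)/def2-SVP in the gas phase, in free energy (harmonic, 1 atm), above the separated molecules.

The treatment of low modes after Grimme gives each vibration an entropy between that of a harmonic oscillator and that of a free rotor, closer to the rotor the softer the vibration, and it leaves zero-point energy and enthalpy harmonic. That treatment yields a barrier of 42.7 kcal/mol at ωB97M-V/def2-TZVP//B3LYP-D3(BJ)/def2-SVP in the gas phase, in free energy (low modes after Grimme, 1 atm), above the separated molecules. The other standard state brings a barrier of 40.4 kcal/mol at ωB97M-V/def2-TZVP//B3LYP-D3(BJ)/def2-SVP in the gas phase, in free energy (harmonic, 1 M), above the separated molecules. Its low-mode counterpart is a barrier of 40.8 kcal/mol at ωB97M-V/def2-TZVP//B3LYP-D3(BJ)/def2-SVP in the gas phase, in free energy (low modes after Grimme, 1 M), above the separated molecules.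

Turning to the method, one set of structures, the saddle point and the minima on both sides as optimised at B3LYP-D3(BJ)/def2-SVP, gives a barrier in electronic energy above the separated molecules in the gas phase of 18.5 kcal/mol at B3LYP-D3(BJ)/def2-SVP, 20.9 kcal/mol at M06-2X/6-31G(d), 25.7 kcal/mol at M06-2X/def2-TZVP, 21.5 kcal/mol at PBE0-D3(BJ)/def2-TZVP and 25.2 kcal/mol at ωB97M-V/def2-TZVP. Step by step, going from B3LYP-D3(BJ)/def2-SVP to M06-2X/6-31G(d)//B3LYP-D3(BJ)/def2-SVP, in electronic energy in the gas phase, raises the barrier, counted from the separated molecules, by 2.4 kcal/mol. In the same comparison, going from B3LYP-D3(BJ)/def2-SVP to M06-2X/def2-TZVP//B3LYP-D3(BJ)/def2-SVP, in electronic energy in the gas phase, raises the barrier, counted from the separated molecules, by 7.2 kcal/mol. Last in that comparison, going from B3LYP-D3(BJ)/def2-SVP to PBE0-D3(BJ)/def2-TZVP//B3LYP-D3(BJ)/def2-SVP, in electronic energy in the gas phase, raises the barrier, counted from the separated molecules, by 3.0 kcal/mol.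

The step ends at a reaction energy of -25.0 kcal/mol at ωB97M-V/def2-TZVP//B3LYP-D3(BJ)/def2-SVP in the gas phase, in electronic energy, between the minima at the two ends of the path. The geometry's own method gives a reaction energy of -22.0 kcal/mol at B3LYP-D3(BJ)/def2-SVP in the gas phase, in electronic energy, between the minima at the two ends of the path. The separate molecules show a reaction energy of -27.8 kcal/mol at ωB97M-V/def2-TZVP//B3LYP-D3(BJ)/def2-SVP in the gas phase, in electronic energy, between the separate, relaxed molecules of the two sides. The blind forecast of -22.0 kcal/mol for the reaction energy in electronic energy between the separate, relaxed molecules of the two sides at ωB97M-V/def2-TZVP//B3LYP-D3(BJ)/def2-SVP in the gas phase came out 5.8 kcal/mol too high.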